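Looking at `C[C@](Oc1ccccc1)([N@H+:6](CCCCCCN)CC(N)=O)[O-:2].c1[c:3]([nH:8]ccc1)=[O:10]>>C(N)(=O)C[N:6]([C@@]([OH:2])(Oc1ccccc1)C)CCCCCCN.[c:3]1([OH:10])[n:8]cccc1`, the forecaster reasoned that the pyridone would serve both ends of the substrate at once. What happens here is a proton relay via 2-pyridone which converts a zwitterionic tetrahedral adduct into the neutral form.

Reading the drawing: in the substrate N6 bears H6 and a positive charge, and O2 bears a negative charge on the carbon that carries N6. In the pyridone H8 sits on N8, and O10 sits on C3. O2-H8 and H6-O10 form; N6-H6 and N8-H8 break.

In the gas phase the separated charges of the substrate should be very costly, so the forecaster expected a strongly driven step. The forecaster reasoned that the alkoxide would be a powerful base. It reasoned that the ammonium would be unusually acidic because of the two oxygens on its carbon and the amide-bearing arm. It assumed that the cyclic arrangement of the partners would need little reorganisation. It pictured H8 going to O2 with almost no resistance, and it expected the transition state to concern mainly H6 moving from N6 to O10. The forecaster expected an early transition state for H6 because the step should be so strongly driven. That would mean N6-H6 stretched only moderately beyond a normal ammonium bond. H6-O10 should be clearly longer than N6-H6, and it should sit within short contact range. The forecaster judged that the barrier should be very small. Zero-point loss in the moving protons should shrink it further, and the free energy correction should change little.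

Now the calculation. A neural network potential named OrbMol v2 gave the coordinates and energies. For the energies, the zero is the reactant-side minimum, in gas-phase free energy (low modes treated after Grimme, 298 K, 1 atm); in that minimum the molecules lie together as one complex.

Height first: the step comes with a 2.4 kcal/mol barrier. The blind guess of 2.5 kcal/mol for the barrier came out 0.1 kcal/mol too high. The other number on the energy side is a reaction energy that comes to -3.0 kcal/mol from start to end of the path, the products lying together as one complex. One conformer and arrangement of the partners was followed, and a lower one may exist.

Now the look of the saddle point. Turning to how far the bonds have changed, bond orders are Wiberg values, by GFN2-xTB. Around H8 the calculation yields an O2-H8 bond order of 0.52 in the transition structure and an N8-H8 bond order of 0.35. Around H6 come an N6-H6 bond order of 0.68 and an H6-O10 bond order of 0.20. The guess that the transition state would concern mainly H6 did not hold: H8 is in mid-transfer, while H6 is still largely on N6. On the pyridone side stands an O10-C3 bond order of 1.39.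

Distances on H8: the reactants have N8-H8 of length 1.04 Å at the path's start. The optimised transition state puts H8 at an O2-H8 distance of 1.15 Å at the saddle point and an N8-H8 distance of 1.36 Å at the saddle point. In the products the computation gives O2-H8 at 0.99 Å at the product end of the path.

Now H6. The reactants have N6-H6 at 1.04 Å at the start of the path, and the computed saddle point has N6-H6 of length 1.11 Å in the transition state. The guess of 1.18 Å for N6-H6 lay 0.07 Å too long. On the other side of H6 stands an H6-O10 distance of 1.48 Å in the transition state. The guess of 1.36 Å for H6-O10 was 0.12 Å too short. The potential was fitted to ωB97M-V in def2-TZVPD. The energy of the saddle point was lowered by three tenths of a kcal/mol, a correction fitted to DFT on like steps.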